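The problem as set concerns a single rearrangement, `C[O:5][C:3](O)(O)[C@H:7]1C[NH:8]1>>C[O:5][C@H:7]1C[NH:8][C:3]1(O)O`, in which an aziridine bearing a carbon with two hydroxyl groups and a methoxy group is drawn on one side and an azetidine on the other. How high is the barrier, and what are the four lengths C7-N8, C3-O5, C7-O5 and C3-N8 in the transition state? As to the convention of the answer, the level is B3LYP-D3/TZVP in the gas phase and the energies are given in electronic energy, unless something else is named; a barrier is counted from the reactant as the data set optimised it on its own. Bond orders and charges are ours, at B3LYP-D3(BJ)/def2-SVP on the geometries of the RGD1 data set; the energies are that set's own, at B3LYP-D3/TZVP; the set assigned the saddle point to this reaction with a trained classifier, and it reports no path followed from it at a DFT level. The data set lists this step in the opposite direction: the side told here as the reactant is the one that it lists as the product, and the barrier told here is counted from the data set's own energies of the saddle point and of that side.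

The solution begins with the drawn structures. In the reactant `C[O:5][C:3](O)(O)[C@H:7]1C[NH:8]1`, C7 is a member of a three-membered ring with N8 and a methylene carbon, and it carries C3 as a substituent outside the ring. C3 in turn bears two hydroxyl groups and the methoxy oxygen O5. In the product `C[O:5][C@H:7]1C[NH:8][C:3]1(O)O`, C3 has become a ring atom between C7 and N8, the ring counts four atoms, and the methoxy group sits on C7. The bond between C3 and C7 is present on both sides. Four bonds differ between the two drawings: C7-N8 breaks, C3-O5 breaks, C7-O5 forms, and C3-N8 forms. Nitrogen and oxygen thus exchange their places on two neighbouring carbons, and the reacting atoms form a ring of four atoms in the transition state.

What would one anticipate from the structures alone? The forecaster reasoned that the oxygen lone pairs of the two hydroxyl groups weaken the bond from C3 to the methoxy oxygen, and that C3 could bear positive charge as this bond stretches. It reasoned that the three-membered ring should make the bond from C7 to nitrogen easy to lengthen. The forecaster judged the neutral ether oxygen a poor nucleophile, so the new bond to C7 was expected to be only partly made and to be the longer of the two contacts at C7. On the energy, the forecaster argued that reorganising four bonds at once in a four-centre arrangement should be costly, but that the support for positive charge at C3 should keep the barrier below that of an unassisted exchange of this type.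

The geometry comes next. At C7, the calculation gives C7-N8 at 2.01 Å at the transition state and C7-O5 at 1.86 Å. On the breaking bond at C7: the forecast of 1.95 Å for C7-N8 was 0.06 Å too short, which counts as a hit. On the forming bond at C7: the forecast of 2.05 Å for C7-O5 was 0.19 Å too long. The guess that this would be the longer of the two contacts at C7 did not hold. At C3, the saddle point shows C3-O5 at 2.17 Å and C3-N8 at 2.56 Å.

Lengths of bonds between different elements are awkward to set against each other, and a second descriptor helps; the charges are IAO charges and the bond orders are of Wiberg's kind, in the IAO basis, at B3LYP-D3(BJ)/def2-SVP on the data set's geometries. On the two forming bonds: the bond order of C7-O5 at the transition state, 0.42, is larger than that of C3-N8, 0.15. On their progress, C7-O5 has made 41% of its change in bond order at the transition state, and C3-N8 has made 13% of its change in bond order. For the two breaking bonds, C7-N8 has made 65% of its change in bond order, and C3-O5 has made 85% of its change in bond order. The charges speak to the question of polarisation at C3: the calculation gives C3 with a charge of 0.55 e and O5 with a charge of -0.56 e. Over all four bonds, on average the four forming and breaking bonds stand at 51% of their change in bond order, and the transition state is central.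

The remaining question is the energy. For the climb the calculation gives a 74.0 kcal/mol barrier in electronic energy at B3LYP-D3/TZVP in the gas phase (above the reactant as the data set optimised it on its own). On this quantity, the blind forecast of 38.0 kcal/mol for the barrier in electronic energy at B3LYP-D3/TZVP in the gas phase (above the reactant as the data set optimised it on its own) was 36.0 kcal/mol too low. The balance between the two rings is given as a -1.2 kcal/mol reaction energy in electronic energy at B3LYP-D3/TZVP in the gas phase (between the molecules of the two sides, each as the data set optimised it on its own). For the back reaction the calculation accordingly gives a reverse barrier in electronic energy at B3LYP-D3/TZVP in the gas phase (above the product as the data set optimised it on its own) that comes to 75.2 kcal/mol.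

Answer: a barrier of 74.0 kcal/mol in electronic energy at B3LYP-D3/TZVP in the gas phase (above the reactant as the data set optimised it on its own); C7-N8 at 2.01 Å and C3-O5 at 2.17 Å and C7-O5 at 1.86 Å and C3-N8 at 2.56 Å at the transition state.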